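`C1CO[B:1]([C@H:3]2[CH:6]=[CH:8][C:2](C3CC3)=[CH:5]2)O1`

Start with what sits on the ring. The molecule holds a five-membered carbon ring with one saturated carbon, and a boron group closed into a second five-membered ring by two oxygens and a two-carbon bridge. Boron B1 sits on the saturated ring carbon C3. Next to C3 stand C6 and C5, each carrying one hydrogen; C6 is double-bonded to C8, and C5 to C2. C2 carries the cyclopropyl group. As drawn, the step is `C1CO[B:1]([C@H:3]2[CH:6]=[CH:8][C:2](C3CC3)=[CH:5]2)O1>>C1CO[B:1]([C@H:6]2[CH:8]=[C:2](C3CC3)[CH:5]=[CH:3]2)O1`. The B1-C3 bond breaks and the B1-C6 bond forms. C3-C5 and C8-C2 each rise to a double bond, while C6-C8 and C2-C5 each drop to a single bond.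

The step drawn here, read from left to right, is a [1,5]-sigmatropic shift of a boryl group around a cyclopentadiene ring. The two sides of this step are mirror images of one molecule, which a drawing without stereo marks does not show: the step is degenerate.

The forecaster pictured the empty p orbital on boron bridging C3 and C6 in the transition state. It reasoned that this would make the shift easy. It argued that the two oxygens would donate into that orbital and push the barrier up. The barrier should still stay under that of an ordinary hydrogen shift in the same ring. The forecaster reasoned that C2 would be an inner diene carbon in the reactant and, mistakenly, a diene end in the product; C2 is in fact an inner diene carbon on both sides. On that mistaken premise, it thought that the cyclopropyl group would conjugate somewhat better in the product. It concluded that the product should lie slightly below the reactant.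

How high is the climb? The level is ωB97M-V/def2-TZVP//B3LYP-D3(BJ)/def2-SVP in the gas phase, the energies are given in electronic energy and a barrier is counted from the reactant at its lowest located minimum, unless something else is named. The calculation puts the climb at a barrier of 14.1 kcal/mol at ωB97M-V/def2-TZVP//B3LYP-D3(BJ)/def2-SVP in the gas phase, in electronic energy, above the reactant at its lowest located minimum. The blind forecast of 18.0 kcal/mol for the barrier in electronic energy above the reactant at its lowest located minimum at ωB97M-V/def2-TZVP//B3LYP-D3(BJ)/def2-SVP in the gas phase came out 3.9 kcal/mol too high.

The path has a minimum at its reactant end, and that starting point yields a barrier of 14.1 kcal/mol at ωB97M-V/def2-TZVP//B3LYP-D3(BJ)/def2-SVP in the gas phase, in electronic energy, above the minimum at the reactant end of the path.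

Next comes the level of theory. One set of structures, the saddle point and the minima on both sides as optimised at B3LYP-D3(BJ)/def2-SVP, gives a barrier in electronic energy above the reactant at its lowest located minimum in the gas phase of 13.7 kcal/mol at B3LYP-D3(BJ)/def2-SVP, 11.9 kcal/mol at M06-2X/6-31G(d), 10.4 kcal/mol at PBE0-D3(BJ)/def2-SVP, 15.0 kcal/mol at ωB97X-D/6-311+G(d,p) and 14.1 kcal/mol at ωB97M-V/def2-TZVP. A chemist comparing these numbers can set each level against the one that made the geometries, and three such comparisons are on hand. Set against B3LYP-D3(BJ)/def2-SVP, M06-2X/6-31G(d)//B3LYP-D3(BJ)/def2-SVP lowers the barrier, counted from the reactant at its lowest located minimum, by 1.8 kcal/mol; both barriers are in electronic energy in the gas phase. Set against B3LYP-D3(BJ)/def2-SVP, PBE0-D3(BJ)/def2-SVP//B3LYP-D3(BJ)/def2-SVP lowers the barrier, counted from the reactant at its lowest located minimum, by 3.3 kcal/mol; both barriers are in electronic energy in the gas phase. Set against B3LYP-D3(BJ)/def2-SVP, ωB97X-D/6-311+G(d,p)//B3LYP-D3(BJ)/def2-SVP raises the barrier, counted from the reactant at its lowest located minimum, by 1.3 kcal/mol; both barriers are in electronic energy in the gas phase.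

Last comes the solvent, with two continuum models for each of two solvents. At B3LYP-D3(BJ)/def2-SVP, in electronic energy, a conductor-like polarizable continuum model of toluene in place of the gas phase moves the barrier, counted from the reactant at its lowest located minimum, by 0.2 kcal/mol: the two values count as about the same. With the second model for that solvent, at B3LYP-D3(BJ)/def2-SVP, in electronic energy, the SMD (solvation model based on density) continuum model of toluene in place of the gas phase moves the barrier, counted from the reactant at its lowest located minimum, by 0.4 kcal/mol: the two values count as about the same. Changing the solvent, at B3LYP-D3(BJ)/def2-SVP, in electronic energy, a conductor-like polarizable continuum model of acetonitrile in place of the gas phase moves the barrier, counted from the reactant at its lowest located minimum, by 0.4 kcal/mol: the two values count as about the same. With the second model once again, at B3LYP-D3(BJ)/def2-SVP, in electronic energy, the SMD (solvation model based on density) continuum model of acetonitrile in place of the gas phase moves the barrier, counted from the reactant at its lowest located minimum, by 0.7 kcal/mol: the two values count as about the same.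

That leaves the question of where the step leads. The step has a 0.0 kcal/mol reaction energy at ωB97M-V/def2-TZVP//B3LYP-D3(BJ)/def2-SVP in the gas phase, in electronic energy, between the reactant and the product, each at its lowest located minimum. The blind forecast of -1.0 kcal/mol for the reaction energy in electronic energy between the reactant and the product, each at its lowest located minimum at ωB97M-V/def2-TZVP//B3LYP-D3(BJ)/def2-SVP in the gas phase came out 1.0 kcal/mol too low, which counts as a hit. The path shows a 0.3 kcal/mol reaction energy at ωB97M-V/def2-TZVP//B3LYP-D3(BJ)/def2-SVP in the gas phase, in electronic energy, between the minima at the two ends of the path. It also shows a 0.4 kcal/mol reaction energy at B3LYP-D3(BJ)/def2-SVP in the gas phase, in electronic energy, between the minima at the two ends of the path.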